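Put both on the board: `C[C:13](O[CH2:8]N)=[C:5](N)[NH2:11]>>[H]/[N:11]=[C:5](\N)[C:13]1(C)O[CH:8]1N.[H][H]` is the first reaction, and `C[N:3]1N[C:14](=O)[C@H:7](C)[C@@H:6]1O>>C/[CH:7]=[CH:6]\O.C[N:3]1N[C:14]1=O` is the second reaction. Read each one atom by atom, and keep the labels of each drawing to that drawing.

Start with the first reaction. What goes in? An open chain, with no ring anywhere in it. C13 bears a methyl group and an oxygen, and a double bond joins it to C5. C5 carries two amino groups, and N11 is the nitrogen of one of them. The oxygen on C13 links it to C8, a methylene carbon that also bears an amino group. H8 is one of the two hydrogens on C8, and H11 is one of the two hydrogens on N11.

Now follow the labels across the arrow. C8-H8 breaks and N11-H11 breaks, and H11-H8 forms from the two hydrogens they give up, which leave as dihydrogen. C8-C13 forms, and that new bond closes a three-membered ring with the oxygen, which keeps its bonds to both carbons. C13-C5 drops to a single bond, and C5-N11 rises to a double bond. You can count it off: two bonds form, two bonds break, and two change their order. What stands on the right that was absent on the left? A three-membered ring of C13, C8 and the oxygen, a carbon-nitrogen double bond at C5, and dihydrogen. The methyl group on C13 and the amino groups on C8 and C5 stay on their carbons. In the calculated transition state the reacting atoms form a ring of six atoms: H11, H8, C8, C13, C5 and N11.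

All barriers here stand at ωB97M-V/def2-TZVP on geometries from B3LYP-D3(BJ)/def2-SVP in the gas phase; each barrier is counted from the minimum at the reactant end of the path. Temperature 298.15 K; zero-point and thermal terms from a frequency calculation at B3LYP-D3(BJ)/def2-SVP. The first reaction's barrier in kcal/mol: electronic energy 93.8; with zero-point energy 86.7; enthalpy 86.5; free energy (harmonic, 1 atm) 87.4; free energy (low modes after Grimme, 1 M) 87.0.

Turn now to the second reaction, which starts from a ring. You can walk round it in five atoms: N3, a further nitrogen, C14, C7 and C6. N3 bears a methyl group, and the further nitrogen bears a hydrogen. C14 is a carbonyl carbon, C7 carries a methyl group and a hydrogen, and C6 carries a hydroxyl group and a hydrogen. Both C6 and C7 are stereocentres as drawn.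

Two bonds of the ring break: C7-C14 and C6-N3. N3-C14 forms between the two atoms that flank the further nitrogen, and C6-C7 rises to a double bond. On the right of the arrow you find that carbon-carbon double bond, with the methyl group on C7 and the hydroxyl group on C6. Apart from it stands a three-membered ring of N3, the further nitrogen and C14, with the carbonyl group still on C14. Every hydrogen stays on the atom that bore it. Its calculated transition state holds a ring of four reacting atoms: N3, C14, C7 and C6.

The barrier of the second reaction, kind by kind, in kcal/mol: 92.3 (electronic energy), 89.0 (with zero-point energy), 89.4 (enthalpy), 88.6 (free energy, harmonic, 1 atm), 88.6 (free energy, low modes after Grimme, 1 M). Moving the standard state from 1 atm to 1 M leaves both free-energy barriers as they are: in each reaction one species goes in and one saddle point comes out. The low modes' treatment after Grimme moves the first reaction's barrier by about -0.4 and the second's by about +0.1 kcal/mol in the last step, apart from the standard state.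

Go back to the drawings and hold them next to each other. Both are built from carbon, nitrogen, oxygen and hydrogen, and each ends with a three-membered ring that was absent on the left. Each also ends with a new double bond: carbon to nitrogen in the first reaction, carbon to carbon in the second. Much else differs in the two drawings as well. The first reaction starts from an open chain and closes a ring, and the second starts from a ring and takes it apart. The hydrogens of the first reaction sit on its methyl group, on the methylene carbon and on its three amino groups. Those of the second sit on its two methyl groups, on the ring nitrogen, on the two ring carbons that bear them and on the hydroxyl oxygen.

With the two drawings side by side, one or more of the bonds that form or break in the first reaction end at a hydrogen atom, in the second reaction none does; both start from one molecule and end as more than one; the two are paired because their electronic barriers lie within 5.0 kcal/mol, their heavy atoms within three, they share no molecule and are not of one class. The first reaction's barrier is the higher by 1.5 kcal/mol in electronic energy and the lower by 1.6 kcal/mol in free energy (low modes after Grimme, 1 M): the two have changed places. Zero-point energy changes the first reaction's barrier less the second's by -3.8, the step to enthalpy by -0.6, the step to free energy by +1.7 and the last step by -0.4 kcal/mol; a plus raises the first reaction's barrier against the second's. Of the four steps zero-point energy moves the gap most; among pairs of this kind (a hydrogen at the changing bonds in one reaction alone; both from one molecule to more than one) chosen as this one is, computed alike, in which one step leads at all, it is that step in 81 of every 100; what zero-point energy gives, the step to free energy takes back in part. Adding zero-point energy moves the first reaction's barrier by -7.1 and the second reaction's by -3.3 kcal/mol: the first reaction's step is the lower. C8-H8 breaks at the carbon drawn between an oxygen and an amino group, and N11-H11 breaks on an amino group of C5. Before anything changes the first reaction has eleven bonds to hydrogen as drawn, the second ten. Above 2,500 cm-1 the first reaction has eleven modes in the reactant and nine at the saddle point, the second ten and ten; in both the first count equals the number of bonds to hydrogen atoms; in the first reaction two bonds to hydrogen break, C8-H8 and N11-H11, and two such modes are missing at the saddle point; in the second reaction none breaks and none is missing. Of the two zero-point steps the modes above 2,500 cm-1 give -9.2 in the first reaction and +0.1 kcal/mol in the second, the lower in the first reaction; all other modes together give +2.1 in the first and -3.4 kcal/mol in the second. As in 82 of 100 pairs of this kind, the reaction with a hydrogen among the atoms whose bonds form or break has the lower zero-point step; this share is counted over all pairs of the kind, and asks only which zero-point step is the lower. The modes above 2,500 cm-1 are the stretches of the bonds to hydrogen; in the first reaction the two bonds to hydrogen that break have no such stretch at the saddle point, and these stretches' zero-point energy comes off the barrier; the modes above 2,500 cm-1 put 9.3 kcal/mol between the two zero-point steps, and all other modes together close 5.5 kcal/mol of that gap again.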